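Take the ring of five carbons on the left of this reaction and ask what sits where: `C[C@@:8]1([CH:9]=O)[CH:2]=[CH:4][CH:3]=[C:6]1Cl>>C[C:8]1=[C:6](Cl)[CH:3]=[CH:4][C@H:2]1[CH:9]=O`. C8 is the quaternary ring carbon, and it bears a methyl group and the formyl group, whose carbon is C9. Its two ring neighbours differ: C6 bears the chlorine, and C2 bears a hydrogen. What has moved on the right? The formyl group now sits on C2, and the methyl group stays on C8. So C9-C2 forms and C9-C8 breaks, C8-C6 and C4-C3 rise to double bonds, and C2-C4 and C3-C6 drop to single bonds.

The step drawn here, read from left to right, is a [1,5]-sigmatropic shift of an acyl group around a cyclopentadiene ring.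

How high should the barrier be? The forecaster reasoned that an acyl group should be a good migrator. A bridged transition structure was expected, with C9 partly bonded to both C8 and C2. The forecaster argued that the carbonyl pi system should interact with the ring there and favour this shift over a plain alkyl or hydrogen migration. The methyl group on the quaternary C8 was expected to raise the energy of the reactant slightly. The forecaster judged the chlorine on C6 too remote to affect the barrier, but was mistaken to call it remote, since C6 is next to C8 and part of the reacting diene.

And the overall energy? The forecaster reasoned that the product should lie lower in energy. It expected the methyl group on a doubly bonded ring carbon, beside the chlorine, to stabilise the diene. The forecaster thought the loss of the quaternary centre should help as well. The formyl group was expected to see no change in conjugation, with a saturated carbon beneath it on both sides.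

Now to the calculation. Unless something else is named, an energy here is an electronic energy at ωB97M-V/def2-TZVP on geometries from B3LYP-D3(BJ)/def2-SVP in the gas phase, and a barrier is counted from the reactant at its lowest located minimum.

Where do you count from? Start at the reactant itself and you meet a barrier in electronic energy above the reactant at its lowest located minimum at ωB97M-V/def2-TZVP//B3LYP-D3(BJ)/def2-SVP in the gas phase that comes to 14.9 kcal/mol. The blind forecast of 22.0 kcal/mol for the barrier in electronic energy above the reactant at its lowest located minimum at ωB97M-V/def2-TZVP//B3LYP-D3(BJ)/def2-SVP in the gas phase was 7.1 kcal/mol too high. The minimum at the reactant end of the path is a starting point of its own, and from it the calculation has a barrier in electronic energy above the minimum at the reactant end of the path at ωB97M-V/def2-TZVP//B3LYP-D3(BJ)/def2-SVP in the gas phase that comes to 14.9 kcal/mol.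

Does the level matter? Keep the geometries and vary the level: the barrier in electronic energy above the reactant at its lowest located minimum in the gas phase, always with the saddle point and the minima on both sides as optimised at B3LYP-D3(BJ)/def2-SVP, comes to 14.0 kcal/mol at B3LYP-D3(BJ)/def2-SVP, 12.7 kcal/mol at B3LYP/6-31G(d), 13.5 kcal/mol at B3LYP-D3(BJ)/6-31G(d) and 14.9 kcal/mol at ωB97M-V/def2-TZVP. And the shifts? Set against B3LYP-D3(BJ)/def2-SVP, B3LYP/6-31G(d)//B3LYP-D3(BJ)/def2-SVP lowers the barrier, counted from the reactant at its lowest located minimum, by 1.3 kcal/mol, both in electronic energy in the gas phase. Set against B3LYP-D3(BJ)/def2-SVP, B3LYP-D3(BJ)/6-31G(d)//B3LYP-D3(BJ)/def2-SVP moves the barrier, counted from the reactant at its lowest located minimum, by 0.5 kcal/mol, which counts as about the same, both in electronic energy in the gas phase.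

Where does the step lead? The path ends with a -1.6 kcal/mol reaction energy in electronic energy between the minima at the two ends of the path at ωB97M-V/def2-TZVP//B3LYP-D3(BJ)/def2-SVP in the gas phase. You also find a -1.4 kcal/mol reaction energy in electronic energy between the minima at the two ends of the path at B3LYP-D3(BJ)/def2-SVP in the gas phase. The two sides show a -1.6 kcal/mol reaction energy in electronic energy between the separate, relaxed molecules of the two sides at ωB97M-V/def2-TZVP//B3LYP-D3(BJ)/def2-SVP in the gas phase. The blind forecast of -5.0 kcal/mol for the reaction energy in electronic energy between the separate, relaxed molecules of the two sides at ωB97M-V/def2-TZVP//B3LYP-D3(BJ)/def2-SVP in the gas phase was 3.4 kcal/mol too low.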